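In `c1(ccccc1-c1nn[nH]n1)-c1ccc(cc1)Cn1c(c(-c2ccccc2)c(OC[CH:9]=[CH2:1])[c:8]c1CCC)=O>>c1cccc(-c2nn[nH]n2)c1-c1ccc(Cn2c(CCC)[c:8]3c(c(-c4ccccc4)c2=O)OC[CH:9][CH2:1]3)cc1` the bond that has to be made is C1-C8, none is drawn as breaking, and C1-C9 becomes a single bond. As drawn, the step is an attack of an aryl radical on an allyl group that closes a six-membered ring. Which groups sit on or beside the reacting atoms? In the reactant, C8 is a ring carbon with an open valence and no hydrogen. Its two ring neighbours bear the propyl group and the ether oxygen of the allyl group. That oxygen is joined through a methylene group to C9, which carries one hydrogen and is double-bonded to C1, the methylene end of the allyl group. The phenyl group sits on the ring carbon beyond the oxygen-bearing one, and the arm with the tetrazole ring stands on the ring nitrogen; neither group is on a reacting atom. C8 bonds to C1, so in the product the open valence stands on C9. The new ring holds C8, C1, C9, the methylene carbon of the ether, the oxygen and the ring carbon beside C8.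

How long is the forming bond at the saddle point, and how far has the double bond stretched there? The alkene has a C1-C9 separation of 1.32 Å at the reactant end of the path. The optimised transition state has a C1-C8 length of 2.34 Å at the saddle and C1-C9 at 1.34 Å at the transition state. The product structure has a C1-C8 length of 1.51 Å at the path's end and C1-C9 at 1.49 Å at the end of the path.

How high does the barrier lie, and where does the step finish? For the energies, counting starts at the reactant-side minimum, in gas-phase free energy (1 atm, 298 K, low modes after Grimme). A neural network potential named OrbMol v2 yielded both geometries and energies. The calculation gives the ring closure a barrier of 8.2 kcal/mol. For the step as a whole, it yields a reaction energy of -35.9 kcal/mol from one end of the path to the other. The path was traced from a single starting conformer. The potential stands in for ωB97M-V/def2-TZVPD.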